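Trust nothing but the drawing yet, and begin at the reactant end of the path, where two separate molecules stand on the left of the arrow: `COc1cccc(/[CH:4]=[S+:9]/[O-:7])c1.FC(F)(F)[C:1]#[CH:2]>>COc1cccc([C@H:4]2[S:9][O:7][CH:2]=[C:1]2C(F)(F)F)c1`.

The step drawn here, read from left to right, is a 1,3-dipolar cycloaddition of a sulfine (a thiocarbonyl oxide) to an alkyne.

Read the left side atom by atom. C4 bears one hydrogen and an aryl ring with a methoxy group, and a double bond joins it to S9. S9 carries a formal positive charge and is joined by a single bond to O7, which carries a formal negative charge. In the other molecule C1 bears the trifluoromethyl group, C2 bears a hydrogen, and a triple bond joins the two.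

Now the right side. The product as drawn holds a five-membered ring. Going round it, C4 is bonded to S9, S9 to O7, O7 to C2, C2 to C1, and C1 back to C4. Two bonds form, C4-C1 and O7-C2. C4-S9 drops to a single bond. C1-C2 is drawn triple on the left and double on the right. S9-O7 is drawn single on both sides. The formal charges are gone from the drawing on the right.

Distances and energies have to come from the calculation. Barriers are counted from the complex of the two partners; unless something else is named they are given in electronic energy, in the gas phase, at B3LYP-D3(BJ)/def2-SVP. Bond orders are Wiberg bond orders in the IAO basis.

How far apart do C4 and C1 stand, and O7 and C2, near the start of the stretch in which the bonds change? At 3% of the stretch of the path in which the bonds change the electronic energy at B3LYP-D3(BJ)/def2-SVP in the gas phase is 8.6 kcal/mol above the complex of the two partners, with C4-C1 at 2.69 Å (bond order 0.06), O7-C2 at 2.41 Å (0.09).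

Keep an eye on C4 and O7, the two ends of the sulfine unit, and on C1 and C2, the two alkyne carbons.

Where does the transition state lie? The transition state comes at 38% of the stretch of the path in which the bonds change. And what is that position worth when judged by the bond orders of C4-C1 and O7-C2? The two forming bonds have made 28% of their change in bond order at the transition state, on average: by that measure (under 40% early, over 60% late) it is early; where it lies on the way, in per cent of the stretch, is another measure.

How high does that saddle point stand? The calculation gives a barrier of 15.4 kcal/mol in electronic energy above the complex of the two partners at B3LYP-D3(BJ)/def2-SVP in the gas phase. Beside it stands a barrier of 21.2 kcal/mol in electronic energy above the complex of the two partners at ωB97M-V/def2-TZVP//B3LYP-D3(BJ)/def2-SVP in the gas phase.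

Now look again at C4, C1, O7 and C2, the four atoms that the two new bonds join. What lengths and bond orders do C4-C1 and O7-C2 show at the far end of the stretch? At 97% of the stretch of the path in which the bonds change the electronic energy at B3LYP-D3(BJ)/def2-SVP in the gas phase is 39.4 kcal/mol below the complex of the two partners, with C4-C1 at 1.65 Å (bond order 0.93), O7-C2 at 1.37 Å (1.08).

The point at 97% of that stretch is not the path's end: its energy stands 19.3 kcal/mol above the minimum at the product end of the path. The step has a reaction energy of -58.7 kcal/mol in electronic energy between the minima at the two ends of the path at B3LYP-D3(BJ)/def2-SVP in the gas phase. A basis as small as def2-SVP describes oxidised sulfur poorly. With the geometries unchanged, a better level, ωB97M-V/def2-TZVP, gives this step a reaction energy of -52.4 kcal/mol.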